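`[Rh+2:6]<-1<-2<-3<-4(<-[cH]5[cH]1[cH]2[cH-]3[cH]54)(<-[n:5]1c(ccc(=O)n1[C@@H](C(OCC)=O)C)-c1ccc(C)c[cH:1]1)[O:4]C(C)=[O:3]`

Across this step N5 of the pyridazinone ring stays on Rh6, and the ester side chain on the neighbouring ring nitrogen travels along untouched, as does the methyl group on the aryl ring. The step reads as follows: `[Rh+2:6]<-1<-2<-3<-4(<-[cH]5[cH]1[cH]2[cH-]3[cH]54)(<-[n:5]1c(ccc(=O)n1[C@@H](C(OCC)=O)C)-c1ccc(C)c[cH:1]1)[O:4]C(C)=[O:3]>>[Rh+2:6]<-1<-2<-3<-4<-5(<-[O:4]=C(C)[OH:3])([c:1]6c(-c7[n:5]1n(c(cc7)=O)[C@H](C)C(=O)OCC)ccc(C)c6)<-[cH]1[cH]2[cH]3[cH]5[cH-]41`

The step is a metalation of an aromatic carbon by rhodium, with the proton passed to a bound carboxylate. The ligands on Rh6 at the start include cyclopentadienyl and acetate. The pyridazinone ring reaches the metal through N5, and the ring carbon beside N5 carries the aryl ring, with C1 ortho to that link. The acetate touches Rh6 through O4, while its other oxygen, O3, points away from the metal.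

Which atoms move? In the drawing Rh6-C1 and H1-O3 form while C1-H1 breaks. The new bond from the metal to C1 completes a ring running through Rh6, C1, the two carbons of the link between the rings, and N5. At the end acetic acid remains on Rh6 through O4. Behind the energies and structures stands a neural network potential named OrbMol v2.

How far from the metal does C1 stand before the hydrogen leaves? The drawing omits it, but at the start C1 is in contact with Rh6. At the transition state Rh6-C1 stands at 2.21 Å; it is 2.50 Å in the first minimum and 2.02 Å in the second minimum. How far has the hydrogen travelled at the transition state? In the first minimum C1-H1 is 1.09 Å, at the saddle point 1.25 Å, and H1-O3 passes from 1.42 Å at the saddle point to 0.98 Å in the second minimum. Along what path does it pass between carbon and oxygen? At the transition state the angle C1-H1-O3 comes to 167°. Does the nitrogen stay in place while the new ring forms? In the first minimum Rh6-N5 is 2.12 Å, at the transition state 2.13 Å, in the second minimum 2.12 Å. At the saddle point the angle N5-Rh6-C1 is 77°, in the second minimum 78°. What becomes of the oxygen that holds the acetate on the metal? Rh6-O4 is 2.02 Å in the first minimum, 2.06 Å in the transition structure and 2.13 Å in the second minimum. At the transition state the angle O4-Rh6-C1 comes to 101°.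

The energies come next, and they rest on the following footing. OrbMol v2 aims to copy ωB97M-V/def2-TZVPD; a small network trained at that level on similar steps corrected the electronic energies. The system bears a single positive charge overall, and the counterion was left out. The zero is the first minimum, in gas-phase electronic energy. The forward passage carries an activation barrier of 2.8 kcal/mol. One starting conformer stands behind the barrier. The second minimum sits 18.7 kcal/mol below the first. From there the system faces a return barrier of 21.5 kcal/mol. One barrier of the step, forward or back, lies near the method's error. Zero-point energy is missing from the electronic energies, and a hydrogen moves in this step. Opening the carboxylate chelate comes before this step and is not in the barrier. The remaining steps of the cycle were not computed.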